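How far does this four-membered ring have to stretch before it opens?

The step as drawn is `c1ccc(O[C@@H:7]2[CH2:6][C:5](c3ccccc3)=[N:3]2)cc1>>c1ccc(O/[CH:7]=[N:3]\[C:5](c2ccccc2)=[CH2:6])cc1`. The step drawn here, read from left to right, is a four-electron ring opening of a 1-azetine.

Which bonds have to change? The ring on the left holds four atoms: N3, C5, C6 and C7. C5 carries a phenyl group and a double bond to N3. C6 is a methylene carbon. C7 carries a hydrogen and a phenoxy group and is bonded to N3. On the right the ring is open, with the phenoxy group on C7 and a methylene end on C6. C6-C7 breaks. C5-N3 drops to a single bond, C6-C5 rises to a double bond, and N3-C7 rises to a double bond. The phenyl group stands on an atom of the new carbon-carbon double bond, and the phenoxy oxygen on an atom of the new carbon-nitrogen double bond.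

How long is the breaking bond when the ring gives way? The calculation has C6-C7 at 1.56 Å at the reactant end of the path, and C6-C7 at 2.15 Å at the transition state.

For the bonds that change, by bond order is meant the Wiberg bond order in the IAO basis, by charge the IAO charge, at B3LYP-D3(BJ)/def2-SVP. How far has the breaking bond come, and what of the other three? C6-C7 has covered 50% of the way to its product bond order at the transition state. The bond stands at a C6-C7 bond order of 0.50. The other ring bonds show an N3-C7 bond order of 1.28, a C6-C5 bond order of 1.29 and a C5-N3 bond order of 1.46.

Where between reactant and product does this point lie? The transition state is central. How many stages does the path have? The path has a single stage.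

Does charge shift on the two carbons of the breaking bond? They carry -0.32 e on C6 at the reactant end of the path and 0.20 e on C7. Beside these stand -0.41 e on C6 at the transition state and 0.24 e on C7.

How high is the climb, and where does the step end? For the energies, unless something else is named, an energy here is an electronic energy at ωB97M-V/def2-TZVP on geometries from B3LYP-D3(BJ)/def2-SVP in the gas phase, and a barrier is counted from the minimum at the reactant end of the path. The calculation gives a barrier of 40.1 kcal/mol in electronic energy above the minimum at the reactant end of the path at ωB97M-V/def2-TZVP//B3LYP-D3(BJ)/def2-SVP in the gas phase. The step ends with a reaction energy of -3.2 kcal/mol in electronic energy between the minima at the two ends of the path at ωB97M-V/def2-TZVP//B3LYP-D3(BJ)/def2-SVP in the gas phase.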